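How high is the barrier for this step, and how far does the number depend on the level I pick?

Start with the drawing: `C=[C:2]=[CH:3][CH:9](O)[CH2:6][CH3:8]>>[CH2:8]=[CH2:6].C=[CH:2]/[CH:3]=[CH:9]/O`. C9 carries the hydroxyl group. One neighbour of C9 is C3, which belongs to the two cumulated double bonds, with C2 as their central carbon and a methylene end beyond it. The other neighbour of C9 is C6, and C6 is joined to the methyl end C8, which carries H8.

Now read across the arrow. The C2-H8 bond forms, while C8-H8 breaks and C6-C9 breaks. C6-C8 rises to a double bond, and these two carbons leave as `[CH2:8]=[CH2:6]`. C9-C3 rises to a double bond and C2-C3 drops to a single bond. The hydroxyl group stays on C9, and the second product is `C=[CH:2]/[CH:3]=[CH:9]/O`. At the saddle point the reacting atoms form a ring of six atoms: H8, C2, C3, C9, C6 and C8.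

The saddle point and the minima on both sides were optimised at B3LYP-D3(BJ)/def2-SVP in the gas phase. Every other level here is a single point on those structures. So two questions are open. How high is the barrier at each level? And by how much does each single point differ from the level of the geometry?

Energies are given in electronic energy at B3LYP-D3(BJ)/def2-SVP in the gas phase, unless something else is named, and a barrier is counted from the minimum at the reactant end of the path. Reaching the saddle point means a barrier of 50.7 kcal/mol in electronic energy above the minimum at the reactant end of the path at B3LYP-D3(BJ)/def2-SVP in the gas phase. A first single point gives a barrier of 52.0 kcal/mol in electronic energy above the minimum at the reactant end of the path at B3LYP/def2-SVP//B3LYP-D3(BJ)/def2-SVP in the gas phase. A second one gives a barrier of 57.3 kcal/mol in electronic energy above the minimum at the reactant end of the path at M06-2X/def2-TZVP//B3LYP-D3(BJ)/def2-SVP in the gas phase. A third brings a barrier of 58.6 kcal/mol in electronic energy above the minimum at the reactant end of the path at ωB97M-V/def2-TZVP//B3LYP-D3(BJ)/def2-SVP in the gas phase.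

And what separates the two ends of the path, with the reactant on one side and the two products on the other? The step as a whole carries a 6.9 kcal/mol reaction energy in electronic energy between the minima at the two ends of the path at B3LYP-D3(BJ)/def2-SVP in the gas phase. The first single point brings a 5.3 kcal/mol reaction energy in electronic energy between the minima at the two ends of the path at B3LYP/def2-SVP//B3LYP-D3(BJ)/def2-SVP in the gas phase. The second brings a 9.6 kcal/mol reaction energy in electronic energy between the minima at the two ends of the path at M06-2X/def2-TZVP//B3LYP-D3(BJ)/def2-SVP in the gas phase. The third brings a 9.7 kcal/mol reaction energy in electronic energy between the minima at the two ends of the path at ωB97M-V/def2-TZVP//B3LYP-D3(BJ)/def2-SVP in the gas phase.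

Now for your second question, taking the barriers again in the same order of levels. For the first single point, set against B3LYP-D3(BJ)/def2-SVP, B3LYP/def2-SVP//B3LYP-D3(BJ)/def2-SVP raises the barrier, counted from the minimum at the reactant end of the path, by 1.3 kcal/mol, both in electronic energy in the gas phase. For the second, set against B3LYP-D3(BJ)/def2-SVP, M06-2X/def2-TZVP//B3LYP-D3(BJ)/def2-SVP raises the barrier, counted from the minimum at the reactant end of the path, by 6.6 kcal/mol, both in electronic energy in the gas phase. For the third, set against B3LYP-D3(BJ)/def2-SVP, ωB97M-V/def2-TZVP//B3LYP-D3(BJ)/def2-SVP raises the barrier, counted from the minimum at the reactant end of the path, by 7.9 kcal/mol, both in electronic energy in the gas phase.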